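Exam question: what number is "the barrier" of the step `[CH3:4][OH:6].CC(C)(c1ccco1)[CH:2]=[O:9]>>[CH2:4]=[O:6].CC(C)(c1ccco1)[CH2:2][OH:9]`, and how does that number depend on the kind of energy and on the starting point of the count?

Two bonds form, H4-C2 and H6-O9, and two break, H4-C4 and O6-H6. In the drawn structures C4-O6 rises to a double bond and C2-O9 drops to a single bond. H4 passes from carbon C4 to carbon C2, and H6 passes from oxygen O6 to oxygen O9.

As drawn, from left to right, this step is an uncatalysed transfer of two hydrogens from an alcohol to a carbonyl group.

How high does the saddle point stand? How far does that height move from one kind of energy to the next? And how far does it move when the count begins at another point?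

These questions need a convention. What follows is electronic energy at ωB97M-V/def2-TZVP on geometries from B3LYP-D3(BJ)/def2-SVP in the gas phase wherever nothing else is named, with each barrier counted from the separated molecules. The transfer of H4 and H6 faces a 29.0 kcal/mol barrier in electronic energy above the separated molecules at ωB97M-V/def2-TZVP//B3LYP-D3(BJ)/def2-SVP in the gas phase.

Zero-point energy is the vibrational energy that molecules keep even at absolute zero. With that term included, the step has a 26.8 kcal/mol barrier in electronic energy with zero-point energy above the separated molecules at ωB97M-V/def2-TZVP//B3LYP-D3(BJ)/def2-SVP in the gas phase. Seen as a shift, going from electronic energy to electronic energy with zero-point energy at B3LYP-D3(BJ)/def2-SVP in the gas phase lowers the barrier, counted from the separated molecules, by 2.2 kcal/mol.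

Enthalpy is the next kind of energy, and there the step has a 25.6 kcal/mol barrier in enthalpy above the separated molecules at ωB97M-V/def2-TZVP//B3LYP-D3(BJ)/def2-SVP in the gas phase. As a shift, going from electronic energy to enthalpy at B3LYP-D3(BJ)/def2-SVP in the gas phase lowers the barrier, counted from the separated molecules, by 3.4 kcal/mol.

Next stands free energy, where the step has a 38.8 kcal/mol barrier in free energy (harmonic, 1 atm) above the separated molecules at ωB97M-V/def2-TZVP//B3LYP-D3(BJ)/def2-SVP in the gas phase. In terms of the shift, going from electronic energy to free energy (harmonic, 1 atm) at B3LYP-D3(BJ)/def2-SVP in the gas phase raises the barrier, counted from the separated molecules, by 9.8 kcal/mol.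

What does the treatment of the low modes do? The step then has a 39.2 kcal/mol barrier in free energy (low modes after Grimme, 1 atm) above the separated molecules at ωB97M-V/def2-TZVP//B3LYP-D3(BJ)/def2-SVP in the gas phase.

What does the standard state do? The harmonic treatment gives a 36.9 kcal/mol barrier in free energy (harmonic, 1 M) above the separated molecules at ωB97M-V/def2-TZVP//B3LYP-D3(BJ)/def2-SVP in the gas phase, and the treatment of low modes gives a 37.3 kcal/mol barrier in free energy (low modes after Grimme, 1 M) above the separated molecules at ωB97M-V/def2-TZVP//B3LYP-D3(BJ)/def2-SVP in the gas phase.

All of these counts begin at the separated molecules. The two molecules can also meet in a complex, and that minimum at the reactant end of the path is a second starting point. From the complex, the step has a 35.6 kcal/mol barrier in electronic energy above the complex of the two partners at ωB97M-V/def2-TZVP//B3LYP-D3(BJ)/def2-SVP in the gas phase. In free energy, the count from that same point gives a 34.7 kcal/mol barrier in free energy (harmonic, 1 atm) above the complex of the two partners at ωB97M-V/def2-TZVP//B3LYP-D3(BJ)/def2-SVP in the gas phase.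

How far apart do the two zeros lie? Here, counted from the complex of the two partners the barrier in electronic energy at B3LYP-D3(BJ)/def2-SVP in the gas phase is 11.0 kcal/mol higher than counted from the separated molecules. Keep basis-set superposition in mind: with a double-zeta basis, partners that sit close use each other's basis functions, so the complex and the saddle point both come out a few kcal/mol too low relative to the separated molecules.

Where does the step lead? The step has a reaction energy in electronic energy between the minima at the two ends of the path at ωB97M-V/def2-TZVP//B3LYP-D3(BJ)/def2-SVP in the gas phase that comes to 6.0 kcal/mol. The path has a reaction energy in electronic energy between the minima at the two ends of the path at B3LYP-D3(BJ)/def2-SVP in the gas phase that comes to 7.4 kcal/mol.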